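Student: What barrier does this step have, and what does its transition state look like? `CC(C)(C)[N:3]=[N+:2]=[N-:4].N#C[C:8]#[C:9]C#N>>CC(C)(C)[n:3]1[n:2][n:4][c:9](C#N)[c:8]1C#N`

Tutor: Let us start with what the forecaster could see, and what not. It could see the two drawn structures, the bonds that change and the method to be used. It could see no computed number at all.

The step drawn here, read from left to right, is a 1,3-dipolar cycloaddition of an azide to an alkyne. Partner A is `CC(C)(C)[N:3]=[N+:2]=[N-:4]`, which bears N2, N3 and N4, and partner B is `N#C[C:8]#[C:9]C#N`, which bears C8 and C9. In partner A, N3 carries the tert-butyl group, N2 is the central nitrogen and N4 is the terminal one. In partner B, C8 and C9 are joined by the triple bond, and each of them carries one cyano group. The bonds that form are N3-C8 and N4-C9. The drawn product is `CC(C)(C)n1nnc(C#N)c1C#N`, which holds a five-membered ring.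

The forecaster reasoned that the two cyano groups would lower the empty orbital of the triple bond. It expected the azide to donate into that orbital mainly through N4, mistaking that atom for the nucleophilic end, which in an azide is the substituted nitrogen, here N3. On that mistaken premise, N4-C9 should be the more advanced contact. The tert-butyl group on N3 was wrongly thought to reduce that atom's share in the donating orbital below that of N4, when N3 in fact keeps the larger share. By the forecaster's reasoning, N3-C8 should stand noticeably longer. The forecaster judged the alkyne an unusually good partner, and it expected a barrier below that of an unactivated alkyne with an azide. It reasoned that a strongly exothermic ring closure would place the transition state early, with both forming bonds still long.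

Now let us turn to the calculation. What follows is electronic energy at ωB97M-V/def2-TZVP on geometries from B3LYP-D3(BJ)/def2-SVP in the gas phase, with each barrier counted from the separated molecules, wherever nothing else is named. The saddle point between the two sides carries a single imaginary frequency of 391i cm-1, and the path has a single stage.

Take the height of that saddle point next, starting with what the climb is made of. The 16.8 kcal/mol of electronic energy to distort partner A, the 14.2 kcal/mol of electronic energy to distort partner B and the electronic interaction energy of -19.9 kcal/mol between them add up to the barrier of 11.1 kcal/mol in electronic energy above the separated molecules at B3LYP-D3(BJ)/def2-SVP in the gas phase. The final climb comes out as a 14.7 kcal/mol barrier above the separated molecules, in electronic energy at ωB97M-V/def2-TZVP//B3LYP-D3(BJ)/def2-SVP in the gas phase; the blind forecast of 13.0 kcal/mol for the barrier in electronic energy above the separated molecules at ωB97M-V/def2-TZVP//B3LYP-D3(BJ)/def2-SVP in the gas phase proved 1.7 kcal/mol too low, which counts as a hit.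

Then come the two contacts themselves. The optimised saddle point has an N3-C8 distance of 2.12 Å at the transition state; the forecast of 2.38 Å for N3-C8 proved 0.26 Å too long. Its partner contact shows an N4-C9 distance of 2.17 Å. The forecast of 2.17 Å for N4-C9 proved exactly right, which counts as a hit. For scale, the path finishes with an N3-C8 distance of 1.37 Å at the product end of the path and an N4-C9 distance of 1.36 Å.

Distances alone leave one question open, which is how far the electrons have moved from one bonding pattern to the other. For that we need a second measure: the bond orders are of Wiberg's kind, in the IAO basis and the charges are IAO charges, at B3LYP-D3(BJ)/def2-SVP. The new contacts carry a bond order of 0.32 for N3-C8 at the transition state and a bond order of 0.29 for N4-C9. On the side of the old multiple bonds, the same structure has a bond order of 2.13 for N2-N4 and a bond order of 2.22 for C8-C9.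

Now set those values on a scale from one end of the path to the other. N3-C8 has made 25% of its change in bond order, and N4-C9 has made 22% of its change in bond order. Compared with each other, the two new bonds give a synchronicity of 0.92 at the transition state. On average the two forming bonds stand at 23% of their change in bond order at the transition state. The blind forecast that the transition state would be early holds: the transition state is early.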